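In `COC(=O)C[C:4]#[N+:5][S-:7].C1CC1[CH:8]=[CH2:9]>>COC(=O)C[C:4]1=[N:5][S:7][CH2:9][C@@H:8]1C1CC1`, the nitrile carbon C4 carries a methylene group, and that methylene group joins it to a methyl ester. C4 is triply bonded to N5, which bears a formal positive charge, and N5 is singly bonded to the terminal sulfur S7, which bears a formal negative charge. In the alkene, C8 bears one hydrogen and a cyclopropyl group, while C9 is an unsubstituted methylene end. As drawn, from left to right, this step is a 1,3-dipolar cycloaddition of a nitrile sulfide to an alkene.

The reacting atoms of the nitrile sulfide are its two ends, C4 and S7, with N5 between them; those of the alkene are C8 and C9. Two bonds form in this step. C4-C8 forms between the nitrile carbon and the alkene carbon that bears the cyclopropyl group. S7-C9 forms between the sulfur and the methylene end. C8-C9 drops to a single bond. C4-N5 is drawn as a triple bond in the reactant and as a double bond in the product. The nitrogen-sulfur bond is drawn single on each side, and neither the ester group nor the cyclopropyl ring takes part in the bond changes.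

The product is a neutral molecule with a new five-membered ring of one nitrogen, one sulfur and three carbons. In that ring, C4 keeps its ester-bearing methylene group, C8 is a stereocentre with its hydrogen and cyclopropyl group, and C9 is a methylene group bonded to S7.

Geometries from B3LYP-D3(BJ)/def2-SVP; on them electronic energies in the gas phase, barriers from the separated molecules. This step's barrier is 14.7 kcal/mol at B3LYP/def2-SVP and 4.0 kcal/mol at B3LYP-D3(BJ)/def2-SVP: it moves by -10.7 kcal/mol. The 453 steps of its class computed alike show -9.6 kcal/mol in the median for that change, eight of ten between -11.5 kcal/mol and -7.5 kcal/mol: this step lies inside that span. A next step of this class computed alike: its barrier at B3LYP/def2-SVP plus the class's median, give or take 2.1 kcal/mol, is what to expect at B3LYP-D3(BJ)/def2-SVP: it held in eight of ten or more of these steps. This step's own sum, 5.1 kcal/mol, misses its barrier at B3LYP-D3(BJ)/def2-SVP by 1.1 kcal/mol: within the allowance.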